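`C[C:2]([CH3:5])=[CH:7][CH-:10][N+:4]#[C:1]C#N>>C[C:2](=[CH2:5])/[CH:7]=[CH:10]\[N:4]=[CH:1]\C#N`

`C[C:2]([CH3:5])=[CH:7][CH-:10][N+:4]#[C:1]c1ccc(Br)cc1>>C[C:2](=[CH2:5])/[CH:7]=[CH:10]\[N:4]=[CH:1]\c1ccc(Br)cc1`

The pair shown is made of two reactions of a single class: each time, from left to right as drawn, a [1,6] shift of hydrogen from a methyl group, cis to the dipole on the far carbon of the vinyl group, to the nitrile carbon of a C-vinyl nitrile ylide, giving a 2-azatriene.

The two members differ at one place: C1 carries a cyano group in the cyano member and a 4-bromophenyl group in the 4-bromophenyl member. On each left-hand side stands an ylide with formal charges, negative on C10 and positive on N4, and N4 is triply bonded to C1. C10 is joined to C7, and C7 carries a double bond to C2, which bears two methyl groups; C5 is the carbon of one of these, and H5 is one of its hydrogens. On each right-hand side stands a neutral molecule, in which C5, C2, C7, C10, N4 and C1 form an open chain of alternating double and single bonds. In both reactions the H5-C1 bond forms and the H5-C5 bond breaks. C5-C2 rises to a double bond, C7-C10 rises to a double bond, and C2-C7 drops to a single bond. The nitrogen-carbon triple bond of the left-hand side stands as a double bond on the right-hand side, and the formal charges are gone. On both sides the varied group sits directly on C1, an atom whose bonds change, and C1 holds the former H5 on the right-hand side. The bromine of the 4-bromophenyl member stands on the ring carbon para to the one bonded to C1.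

Two reaction energies within 1.0 kcal/mol of each other are too close to call; otherwise the more negative one is named as the lower; only the level changes; the reaction energies stay electronic and in the gas phase; at neither level is a structure relaxed again: reactants and products stand as optimised at B3LYP-D3(BJ)/def2-SVP; both reaction energies are defined alike: the difference between the reactant and the product, each at its lowest located minimum, with the left-hand side subtracted.

The cyano member's reaction energy at B3LYP-D3(BJ)/def2-SVP amounts to -21.4 kcal/mol, the 4-bromophenyl member's to -25.0 kcal/mol; the difference comes to 3.6 kcal/mol, and the lower value belongs to the 4-bromophenyl member.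

At ωB97M-V/def2-TZVP the reaction energy of the cyano member is -24.8 kcal/mol and that of the 4-bromophenyl member -27.6 kcal/mol: a difference of 2.8 kcal/mol, and the 4-bromophenyl member lies lower.

On paper, the 4-bromophenyl member's reaction forwards and the cyano member's backwards add up to an exchange, whose energy is the 4-bromophenyl member's reaction energy less the cyano member's.

The shifts from B3LYP-D3(BJ)/def2-SVP to ωB97M-V/def2-TZVP are -3.4 kcal/mol (the cyano member) and -2.6 kcal/mol (the 4-bromophenyl member); the difference was -3.6 kcal/mol and becomes -2.8 kcal/mol: a change of 0.8 kcal/mol.

From 113 reactions of this class 123 pairs were formed and counted: one reaction energy shifts by 3.7 kcal/mol and a pair's difference by 0.7 kcal/mol (median sizes); in eight pairs out of ten the difference changes by 1.2 kcal/mol at most; 88 pairs can be ranked at B3LYP-D3(BJ)/def2-SVP, and at ωB97M-V/def2-TZVP the ranking is unchanged in 69, reversed in none and lost, as too close, in 19; the pairs counted for the class include this pair.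

In the case of one more pair from this class, estimate the difference at ωB97M-V/def2-TZVP by the one at B3LYP-D3(BJ)/def2-SVP; eight times out of ten the two lie within 1.2 kcal/mol; of the 88 ranked pairs the ranking survives in 69; single reaction energies are shifted at least twice as much, 3.7 kcal/mol against 0.7 kcal/mol in the median; the 1.2 kcal/mol reflects how the differences scatter, not how accurate either level is.

This pair: a change of 0.8 kcal/mol in the difference, within the 1.2 kcal/mol that covers eight pairs in ten; the 4-bromophenyl member stays the lower member, at B3LYP-D3(BJ)/def2-SVP and at ωB97M-V/def2-TZVP.

How often such an estimate holds was counted on some computed cases of the class; for further cases it may hold less often.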